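Which bonds have to be made and broken in `C/[CH:7]=[CH:8]/[C:2](=O)[C:9](N)=O>>C[CH:7]([C:9](N)=O)[CH:8]=[C:2]=O`? The steps of its class are taken from two public data sets and computed anew: those in which the same pattern of bonds between the same elements forms, breaks and changes in order. You have one bond to make, C9-C7, and one to break, C9-C2. What is the reactant? It is a neutral open chain of five carbons, an alpha-keto amide, with a carbon-carbon double bond beside the ketone. Now take the reacting atoms one at a time. C7 is an alkene carbon: it bears the methyl group and one hydrogen, and it is doubly bonded to C8. C8 bears one hydrogen and is singly bonded to C2. C2 is the ketone carbon, with its doubly bonded oxygen, and it stands between C8 and C9. C9 is the amide carbon: it carries its own doubly bonded oxygen and an amino group, and its one carbon-carbon bond runs to C2. What happens to C9? It leaves C2 and attaches to C7, and its oxygen and amino group stay on it. In the same step, C8-C7 drops to a single bond and C2-C8 rises to a double bond. Which atoms take part in the ring? At the saddle point the reacting atoms C7, C8, C2 and C9 form a ring of four atoms. And what is new in the product? It is an isomer of the reactant, and it is a ketene: C2 now bears C8 and its oxygen, with a double bond to each, and C7 is a saturated carbon that carries the amide group beside the methyl group, its hydrogen and C8.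

Barriers from the minimum at the reactant end of the path, in electronic energy, in the gas phase, on geometries optimised at B3LYP-D3(BJ)/def2-SVP. At B3LYP/def2-SVP this step's barrier is 79.3 kcal/mol, at B3LYP-D3(BJ)/def2-SVP 78.0 kcal/mol: a move by -1.3 kcal/mol. Over 808 steps of the class, computed alike, that change has a median of -0.4 kcal/mol; its middle eight tenths run from -1.4 kcal/mol to +0.4 kcal/mol: this step lies inside that span. A small median move, -0.4 kcal/mol: what counts on a next step of this class computed alike is the allowance, 1.0 kcal/mol around the barrier at B3LYP/def2-SVP with the median added: it held in eight of ten or more of these steps. For this step the sum is 78.9 kcal/mol and the barrier at B3LYP-D3(BJ)/def2-SVP 78.0 kcal/mol: 0.9 kcal/mol apart, within the allowance; taken as it is, the barrier at B3LYP/def2-SVP misses that at B3LYP-D3(BJ)/def2-SVP by 1.3 kcal/mol; this step is one of the 808 steps counted.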